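Start with what the drawings commit us to. In `c1cc([C:5]#[N+:9][S-:2])ccc1C1CC1` the sulfur S2 has a negative formal charge and sits on the nitrogen N9, which has a positive one. N9 is triply bonded to C5, and C5 carries a phenyl ring with a cyclopropyl group para to C5. In `Cl[C:4]#[CH:6]` the triple bond runs from C4, which bears chlorine, to C6, which bears hydrogen. One partner offers S2 and C5 as its ends, and the other offers C4 and C6.

What has to be settled is which end finds which, and two pairings are open. On the substituted carbon at carbon path, C5-C4 forms and S2-C6 forms, giving `Cl[c:4]1[cH:6][s:2][n:9][c:5]1-c1ccc(C2CC2)cc1`, with chlorine on the ring carbon beside the aryl-bearing C5. On the substituted carbon at sulfur path, C5-C6 forms and S2-C4 forms, giving `Cl[c:4]1[cH:6][c:5](-c2ccc(C3CC3)cc2)[n:9][s:2]1`, with chlorine on the ring carbon bonded to sulfur. Both products are five-membered rings with sulfur bonded to nitrogen. C5-N9 and C4-C6 are drawn as triple bonds in the reactants and as ring bonds in both products.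

What could be argued from the structures alone? The forecaster reasoned that C6 would be the nucleophilic end of the alkyne and C4 its electrophilic end. It reasoned that C5 would be the electrophilic end of the other partner and S2 the nucleophilic, softer one. The forecaster argued that joining C6 to C5 and C4 to S2 would match each end to its proper counterpart. The forecaster thought that the aryl group on C5 would make a poor neighbour for the chlorine-bearing carbon, while sulfur should accept that carbon comfortably. The forecaster expected that the substituted carbon at sulfur path would have the lower barrier.

What follows is electronic energy at ωB97M-V/def2-TZVP on geometries from B3LYP-D3(BJ)/def2-SVP in the gas phase wherever nothing else is named, with each barrier counted from the separated molecules. The blind forecast that the substituted carbon at sulfur path would have the lower barrier does not hold: the barrier in electronic energy above the separated molecules at ωB97M-V/def2-TZVP//B3LYP-D3(BJ)/def2-SVP in the gas phase on the substituted carbon at carbon path, 12.5 kcal/mol, and that on the substituted carbon at sulfur path, 12.4 kcal/mol, are about the same.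

Those two barriers tell us nothing yet about what the saddle points look like. What has to be known next is how far each new bond has come. The bond orders are of Wiberg's kind, in the IAO basis, at B3LYP-D3(BJ)/def2-SVP. C5-C4 has covered 17% of the way to its product bond order at the transition state of the substituted carbon at carbon path, and S2-C6 has covered 21% of the way to its product bond order. Does that difference between the two bonds count for anything? At the transition state of the substituted carbon at carbon path, S2-C6 and C5-C4 are about equally far along.

The other pairing needs the same check. C5-C6 has covered 18% of the way to its product bond order at the transition state of the substituted carbon at sulfur path, and S2-C4 has covered 18% of the way to its product bond order. S2-C4 and C5-C6 are about equally far along at the transition state of the substituted carbon at sulfur path.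

Does either saddle point stand nearer its product than the other? The transition state is early in both paths, and the mean share of their change in bond order that the two forming bonds have made at the transition state of the substituted carbon at carbon path, 19%, and that at the transition state of the substituted carbon at sulfur path, 18%, are about the same. Which measure then sets the balance of the two bonds on one path beside that on the other? The synchronicity at the transition state of the substituted carbon at carbon path, 0.91, is smaller than that at the transition state of the substituted carbon at sulfur path, 1.00.

Back to the energy, with both saddle points in view. How far apart are the two barriers? The barrier in electronic energy above the separated molecules at ωB97M-V/def2-TZVP//B3LYP-D3(BJ)/def2-SVP in the gas phase of the substituted carbon at sulfur path and that of the substituted carbon at carbon path lie 0.1 kcal/mol apart, which counts as about the same. Can a winner be named from that? The substituted carbon at sulfur path and the substituted carbon at carbon path lie too close to name a winner.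

A sceptic asks for a second pair of barriers. The barrier in electronic energy above the separated molecules at B3LYP-D3(BJ)/def2-SVP in the gas phase on the substituted carbon at carbon path, 8.6 kcal/mol, and that on the substituted carbon at sulfur path, 8.6 kcal/mol, are about the same. And what of the two products? The reaction energy in electronic energy between the separate, relaxed molecules of the two sides at ωB97M-V/def2-TZVP//B3LYP-D3(BJ)/def2-SVP in the gas phase on the substituted carbon at carbon path, -89.6 kcal/mol, and that on the substituted carbon at sulfur path, -89.8 kcal/mol, are about the same.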